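Student: Which bonds have to be made and broken in `C[N:1]=[N+:7]=[N-:5].C[C:9]#[C:4]c1ccc(F)cc1>>C[n:1]1[n:7][n:5][c:4](-c2ccc(F)cc2)[c:9]1C`?

Tutor: Two new bonds have to be made, N1-C9 and N5-C4. No pair of bonded atoms is drawn as coming fully apart; what is lost on the product side is multiple bonding, in the azide chain N1-N7 and N7-N5 and in the triple bond between C9 and C4. As drawn, from left to right, this step is a 1,3-dipolar cycloaddition of an azide to an alkyne.

Take the left side molecule by molecule. Methyl azide is a chain of three nitrogens: N1 carries the methyl group, N7 in the middle bears a formal plus charge, and N5 at the end bears a formal minus charge and has no substituent. The alkyne has a methyl group on C9 and a para-fluorophenyl group on C4.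

The right side is one molecule, a triazole, whose five-membered ring holds three nitrogens and two carbons. The formal charges of the azide are gone from it. N1 is bonded to C9, which places the two methyl groups on neighbouring ring atoms. N5 is bonded to C4, which places the para-fluorophenyl group next to N5.

The two levels differ in how the energy is computed, not in the structures: the geometries are those of B3LYP-D3(BJ)/def2-SVP; the energies are electronic, in the gas phase; a reaction energy is the difference between the separate, relaxed molecules of the two sides. This step's reaction energy is -73.3 kcal/mol at B3LYP-D3(BJ)/def2-SVP and -65.1 kcal/mol at B3LYP-D3(BJ)/def2-TZVP; the shift is +8.2 kcal/mol. Within the class, over 427 counted steps, the median shift is +8.2 kcal/mol and eight of ten fall between +7.1 kcal/mol and +9.3 kcal/mol; this step is among those counted and lies inside that span. On a further step of the class, add 8.2 kcal/mol to its reaction energy at B3LYP-D3(BJ)/def2-SVP to estimate the one at B3LYP-D3(BJ)/def2-TZVP, usually to within 1.1 kcal/mol (how far that span reaches from its median); what the margin covers is the shift's spread among the counted steps, not the error of either level. On this step -73.3 kcal/mol plus 8.2 kcal/mol gives -65.1 kcal/mol, which is the value computed at B3LYP-D3(BJ)/def2-TZVP to the tenth.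

How often such an estimate holds was counted on some computed cases of the class; for further cases it may hold less often.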